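Exam question: for the step below, how high is the barrier at each of four levels of theory, and how far does each number stand from the level at which the geometry was found?

The step is `C/[N:4]=[C:6](\c1cccnc1)[N:3]=[N+:5]=[N-:8]>>C[n:4]1[c:6](-c2cccnc2)[n:3][n:5][n:8]1`. On the left, a methyl group sits on N4, and N4 is doubly bonded to C6. C6 carries a pyridine ring and also N3, which opens a chain of three nitrogens, N3, N5 and N8. As drawn, N5 bears a formal positive charge and N8 a formal negative charge. The pyridine ring stays on C6 on both sides of the arrow. On the right, the methyl group still stands on N4, and the new bond N4-N8 closes a ring through C6, N3 and N5. The drawn product therefore holds a five-membered ring with four nitrogens and one carbon. The step drawn here, read from left to right, is an azide-tetrazole ring closure.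

The saddle point and the minima on both sides were optimised at B3LYP-D3(BJ)/def2-SVP, and every other level here is a single point on those geometries. How high is the barrier at the level of the geometry, and what is the energy of the step as a whole? What follows is electronic energy at B3LYP-D3(BJ)/def2-SVP in the gas phase wherever nothing else is named, with each barrier counted from the reactant at its lowest located minimum. For this step the calculation finds a barrier in electronic energy above the reactant at its lowest located minimum at B3LYP-D3(BJ)/def2-SVP in the gas phase that comes to 13.0 kcal/mol. The two sides are linked by a -18.0 kcal/mol reaction energy in electronic energy between the separate, relaxed molecules of the two sides at B3LYP-D3(BJ)/def2-SVP in the gas phase.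

Three single points remain, and each raises the same questions: what barrier, what reaction energy, what shift?

What does M06-2X/def2-TZVP give for this saddle point? The answer is a barrier in electronic energy above the reactant at its lowest located minimum at M06-2X/def2-TZVP//B3LYP-D3(BJ)/def2-SVP in the gas phase that comes to 16.7 kcal/mol. The step as a whole carries a -20.6 kcal/mol reaction energy in electronic energy between the separate, relaxed molecules of the two sides at M06-2X/def2-TZVP//B3LYP-D3(BJ)/def2-SVP in the gas phase. Set against B3LYP-D3(BJ)/def2-SVP, M06-2X/def2-TZVP//B3LYP-D3(BJ)/def2-SVP raises the barrier, counted from the reactant at its lowest located minimum, by 3.7 kcal/mol, both in electronic energy in the gas phase.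

What comes from PBE0-D3(BJ)/def2-TZVP? This single point delivers a barrier in electronic energy above the reactant at its lowest located minimum at PBE0-D3(BJ)/def2-TZVP//B3LYP-D3(BJ)/def2-SVP in the gas phase that comes to 13.8 kcal/mol. For the two sides it yields a -22.7 kcal/mol reaction energy in electronic energy between the separate, relaxed molecules of the two sides at PBE0-D3(BJ)/def2-TZVP//B3LYP-D3(BJ)/def2-SVP in the gas phase. Set against B3LYP-D3(BJ)/def2-SVP, PBE0-D3(BJ)/def2-TZVP//B3LYP-D3(BJ)/def2-SVP moves the barrier, counted from the reactant at its lowest located minimum, by 0.8 kcal/mol, which counts as about the same, both in electronic energy in the gas phase.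

And ωB97M-V/def2-TZVP, the last of the three? Here the saddle point comes with a barrier in electronic energy above the reactant at its lowest located minimum at ωB97M-V/def2-TZVP//B3LYP-D3(BJ)/def2-SVP in the gas phase that comes to 13.8 kcal/mol. The two sides are linked by a -23.3 kcal/mol reaction energy in electronic energy between the separate, relaxed molecules of the two sides at ωB97M-V/def2-TZVP//B3LYP-D3(BJ)/def2-SVP in the gas phase. Set against B3LYP-D3(BJ)/def2-SVP, ωB97M-V/def2-TZVP//B3LYP-D3(BJ)/def2-SVP moves the barrier, counted from the reactant at its lowest located minimum, by 0.8 kcal/mol, which counts as about the same, both in electronic energy in the gas phase.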